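Student: This four-membered lactone can come apart across its ring in two ways, so which bonds go on each way, and how high is each barrier?

Tutor: Let us start with the drawing, `N#Cc1ccc([C@@:4]2(c3ccccc3)[CH2:1][C:3](=O)[O:8]2)cc1`, and name what sits where. C4 is the ring carbon with the two aryl groups: one plain phenyl ring and one ring that carries a cyano group. C4 is also bonded to the ring oxygen O8 and to the methylene carbon C1. C1 carries two hydrogens and is bonded to C3, the carbonyl carbon, and C3 is bonded in turn to O8, which completes the ring. The ring has four bonds, and each way of splitting it cuts two opposite ones.

One way is the loss of carbon dioxide, `N#Cc1ccc([C@@:4]2(c3ccccc3)[CH2:1][C:3](=O)[O:8]2)cc1>>N#Cc1ccc([C:4](c2ccccc2)=[CH2:1])cc1.O=[C:3]=[O:8]`. C1-C3 and C4-O8 break, C1-C4 rises to a double bond and O8-C3 rises to a double bond. What leaves is carbon dioxide, `O=C=O`, and what stays is the diaryl alkene `C=C(c1ccccc1)c1ccc(C#N)cc1`.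

The other way is the loss of a ketene, `N#Cc1ccc([C@@:4]2(c3ccccc3)[CH2:1][C:3](=O)[O:8]2)cc1>>N#Cc1ccc([C:4](c2ccccc2)=[O:8])cc1.O=[C:3]=[CH2:1]`. C1-C4 and O8-C3 break, C1-C3 rises to a double bond and C4-O8 rises to a double bond. What leaves is ketene, `C=C=O`, and what stays is the diaryl ketone `N#Cc1ccc([C:4](=[O:8])c2ccccc2)cc1`. Notice the contrast: the bond C4-O8 breaks on one path and rises to a double bond on the other.

What might one say from the structures alone? The forecaster reasoned that carbon dioxide would be an exceptionally stable fragment. It thought that ketene would be a reactive, high-energy partner. Two aryl rings on C4 should stabilize positive character on that carbon during the loss of carbon dioxide. The forecaster judged that the ketene path would offer no comparable help. The forecaster expected that the loss of carbon dioxide would have the lower barrier, and it guessed a figure for the gap.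

Barriers are counted from the reactant at its lowest located minimum; unless something else is named they are given in electronic energy, in the gas phase, at ωB97M-V/def2-TZVP//B3LYP-D3(BJ)/def2-SVP. As for the two barriers, the blind forecast that the loss of carbon dioxide path would have the lower barrier holds: the barrier in electronic energy above the reactant at its lowest located minimum at ωB97M-V/def2-TZVP//B3LYP-D3(BJ)/def2-SVP in the gas phase on the loss of carbon dioxide path, 36.1 kcal/mol, is lower than that on the loss of a ketene path, 51.6 kcal/mol. The blind forecast of 15.0 kcal/mol for the gap by which the loss of carbon dioxide path would lie below the other, both barriers taken in electronic energy above the reactant at its lowest located minimum at ωB97M-V/def2-TZVP//B3LYP-D3(BJ)/def2-SVP in the gas phase, came out 0.5 kcal/mol too small, which counts as a hit.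

Now let us walk each path to its saddle point, one at a time. By bond order is meant the Wiberg bond order in the IAO basis, by charge the IAO charge, at B3LYP-D3(BJ)/def2-SVP. Start with the loss of carbon dioxide. The optimised saddle point shows C1-C3 at 1.68 Å and C4-O8 at 2.29 Å at the transition state of the loss of carbon dioxide path. At the transition state of the loss of carbon dioxide path, C1-C3 is less advanced than C4-O8.

Now turn to the loss of a ketene. Its saddle point shows C1-C4 at 2.44 Å and O8-C3 at 1.52 Å at the transition state of the loss of a ketene path. C1-C4 is further along than O8-C3 at the transition state of the loss of a ketene path. For the position along each path, the transition state is central in both paths.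

Next, put the two paths next to each other. The barrier in electronic energy above the reactant at its lowest located minimum at ωB97M-V/def2-TZVP//B3LYP-D3(BJ)/def2-SVP in the gas phase of the loss of a ketene path lies 15.5 kcal/mol above that of the loss of carbon dioxide path. In the calculation, the loss of carbon dioxide path is favoured over the loss of a ketene path, of the paths computed.

Two further energies belong beside this pair. For the products, the reaction energy in electronic energy between the separate, relaxed molecules of the two sides at ωB97M-V/def2-TZVP//B3LYP-D3(BJ)/def2-SVP in the gas phase on the loss of carbon dioxide path, -11.1 kcal/mol, is lower than that on the loss of a ketene path, 25.8 kcal/mol. The barrier in electronic energy above the reactant at its lowest located minimum at B3LYP-D3(BJ)/def2-SVP in the gas phase on the loss of carbon dioxide path, 28.5 kcal/mol, is lower than that on the loss of a ketene path, 42.2 kcal/mol.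

What differs at the two saddle points? Go round the ring atom by atom. At the methylene carbon, the charge on C1 at the transition state of the loss of a ketene path, -0.43 e, is more negative than that at the transition state of the loss of carbon dioxide path, -0.36 e. The ring oxygen comes next, and the charge on O8 at the transition state of the loss of carbon dioxide path, -0.55 e, is more negative than that at the transition state of the loss of a ketene path, -0.35 e. At the diaryl carbon, the charge on C4 at the transition state of the loss of carbon dioxide path, 0.21 e, is more negative than that at the transition state of the loss of a ketene path, 0.30 e. One atom remains, the carbonyl carbon, and the charge on C3 at the transition state of the loss of carbon dioxide path, 0.55 e, is more positive than that at the transition state of the loss of a ketene path, 0.46 e.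

Does the barrier go along with the charge on C3 at the transition state?

In this pair the lower barrier in electronic energy above the reactant at its lowest located minimum at ωB97M-V/def2-TZVP//B3LYP-D3(BJ)/def2-SVP in the gas phase goes with the more positive charge on C3 at the transition state.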